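`[C:7]([NH:6][c:3]1c2c(cccn2)cc[cH:2]1)(=[O:1])[C:4](=C/c1ccccc1)/[C:8](=C(\C)c1cc(cc(OC)c1)OC)C(OC)=O`
`[c:12]1([NH:14][C:16]([CH2:10][S:9](c2nccc(n2)Oc2c(C)cc(cc2C)C#N)(=O)=O)=[O:13])cc(cc[cH:11]1)F`

A: Look at the amide link: C7-N6 moves in `[C:7]([NH:6][c:3]1c2c(cccn2)cc[cH:2]1)(=[O:1])[C:4](=C/c1ccccc1)/[C:8](=C(\C)c1cc(cc(OC)c1)OC)C(OC)=O`, case A, and C16-N14 moves in `[c:12]1([NH:14][C:16]([CH2:10][S:9](c2nccc(n2)Oc2c(C)cc(cc2C)C#N)(=O)=O)=[O:13])cc(cc[cH:11]1)F`, case B.

B: What do the links share?

A: Each nitrogen holds one hydrogen and one aromatic ring carbon, and each carbonyl carbon holds one oxygen: H6, C3 and O1 in the first drawing, H14, C12 and O13 in the second.

B: And where do they part ways?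

A: At the aryl group and at the other neighbour of the carbonyl carbon. C3 belongs to a quinoline, and the fusion carbon beside it holds the ring nitrogen, while C12 belongs to a fluorophenyl ring with hydrogen-bearing C11 beside it. C7 bonds to C4, an alkene carbon bearing a benzylidene group and joined to C8, which carries a methyl ester and a double bond to a carbon holding a methyl and a dimethoxyphenyl ring. C16 bonds to C10, a methylene carbon tied to the sulfonyl sulfur S9 on a pyrimidine ring.

B: In each the step is a turn about the bond from carbon to nitrogen in an N-aryl amide.

A: Whose numbers are we reading?

B: OrbMol v2 (a neural network potential) produced both geometries and energies.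

A: Take the quinoline amide first: what happens at the nitrogen?

B: C3 and H6 of case A trade places: C3 is on the side of O1 in the starting form, H6 in the final form. At the top of the barrier the torsion O1-C7-N6-H6 of case A comes to 69°; it is about 170° in the starting form and about 15° in the final form. At the top of the barrier the torsion O1-C7-N6-C3 of case A comes to -65°; it is about -5° in the starting form and about -160° in the final form. At the top of the barrier both groups on N6 of case A lean toward O1, one on each face of the carbonyl plane.

A: And the bond itself?

B: C7-N6 of case A is 1.36 Å in the starting form, 1.44 Å at the top of the barrier and 1.38 Å in the final form. The total of the bond angles around N6 of case A goes from 360° in the starting form to about 345° at the top of the barrier and to 360° in the final form.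

A: Do the neighbours stay put?

B: C4-C7 of case A turns as well on the way. The departure from flat about C4-C7 of case A reads about 5° at the top of the barrier, against about 40° in the starting form and about 40° in the final form. The departure from flat about N6-C3 of case A goes from about 5° in the starting form to about 35° at the top of the barrier and to about 10° in the final form.

A: What is the price in energy?

B: Gas-phase electronic energy is meant, counted from the first minimum. The path crosses a 12.8 kcal/mol barrier for case A.

A: One starting conformer of each molecule was followed.

B: The tally then adds 7.8 kcal/mol for the reverse step of case A. The step of case A ends 5.0 kcal/mol above its start.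

A: What stands behind those figures?

B: OrbMol v2 aims to copy ωB97M-V with def2-TZVPD.

A: Now the sulfonyl amide: what happens at its nitrogen?

B: C12 and H14 of case B trade places: C12 is on the side of O13 in the starting form, H14 in the final form. At the top of the barrier the torsion angle O13-C16-N14-H14 of case B comes to 66°; it is about 175° in the starting form and about 0° in the final form. The dihedral angle O13-C16-N14-C12 of case B goes from about 5° in the starting form to -65° at the top of the barrier and to about -170° in the final form. At the top of the barrier both groups on N14 of case B lean toward O13, one on each face of the carbonyl plane.

A: And its axis?

B: In the starting form C16-N14 of case B is 1.37 Å, at the top of the barrier 1.44 Å, in the final form 1.36 Å. The total of the bond angles around N14 of case B moves from 359° through about 340° at the top of the barrier to 360°. At the top of the barrier C16-C10 of case B comes to 1.51 Å; it is 1.52 Å in the starting form and 1.52 Å in the final form.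

A: What moves along with it?

B: The group joined through C10-C16 of case B turns as well. At the top of the barrier the torsion S9-C10-C16-O13 of case B comes to 8°; it is about 10° in the starting form and about 45° in the final form. N14-C12 of case B turns as well on the way. The twist about N14-C12 (zero when flat) of case B reads about 25° at the top of the barrier, against about 10° in the starting form and about 65° in the final form.

A: And its energy?

B: The route takes a climb of 17.9 kcal/mol to the saddle point for case B. Beside it stands 14.1 kcal/mol for the reverse step of case B. The end of case B lies 3.8 kcal/mol above the start.

A: Set side by side, what do the barriers give?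

B: Case A passes over a barrier 5.1 kcal/mol lower than that of case B.

A: What else separates the pair?

B: The molecules differ in more than the groups beside the axis.

A: How many routes were followed?

B: One way over the top was found for each molecule, and more may exist.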